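In `[H]/N=C/[C:7](C)=[C:1](/[OH:2])[C:4](N)=O>>[H]/N=C/[C:7](C)([C:4](N)=O)/[C-:1]=[O+:2]/[H]`, the bond to be made is C4-C7 and the bond to be broken is C1-C4. This step is classed by the bonds that change in it: a carbon-carbon bond forms, a carbon-carbon bond breaks, a carbon-oxygen single bond becomes a double bond and a carbon-carbon double bond becomes a single bond; the other members are steps that start from one molecule, taken from a public data set and computed anew, that share this pattern. In the steps of one class the same bonds change and the same ones share an atom; the members have at most 10 non-hydrogen atoms.

The reactant is an open-chain enol whose carbon-carbon double bond joins C7 to C1. C7 bears a methyl group and an imine carbon, which carries one hydrogen and is doubly bonded to a nitrogen with a hydrogen of its own. C1 bears the hydroxyl oxygen O2 and C4, the carbonyl carbon of a primary amide group. C1 and C7 are the two ends of the drawn double bond, so the amide carbon shifts between neighbouring atoms. In the same step, C1-C7 drops to a single bond and C1-O2 rises to a double bond. At the saddle point, three of the four labelled atoms form a ring, and the other labelled atom lies outside it. In the product, C7 is a quaternary centre bearing the methyl group, the imine carbon, C4 and C1. C1 now has two neighbours, C7 and O2, and bears a formal negative charge, while O2 bears a formal positive charge and the hydroxyl hydrogen.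

Geometries from B3LYP-D3(BJ)/def2-SVP; on them electronic energies in the gas phase, barriers from the minimum at the reactant end of the path. Between B3LYP/def2-SVP and B3LYP-D3(BJ)/def2-SVP this step's barrier moves by -0.9 kcal/mol: from 68.1 kcal/mol to 67.2 kcal/mol. The 73 steps of its class computed alike show -0.4 kcal/mol in the median for that change, eight of ten between -0.9 kcal/mol and +0.3 kcal/mol: this step lies at the lower edge of that span. A small median move, -0.4 kcal/mol: the allowance is what to mind; for a next step computed alike expect the barrier at B3LYP-D3(BJ)/def2-SVP within 0.7 kcal/mol of its barrier at B3LYP/def2-SVP plus the class's median: eight of ten or more of the counted steps lay inside. Left as it stands, this step's 68.1 kcal/mol at B3LYP/def2-SVP lies 0.9 kcal/mol from its barrier at B3LYP-D3(BJ)/def2-SVP; the class's median added gives a sum of 67.7 kcal/mol, 0.5 kcal/mol away: within the allowance. This step belongs to the 73 steps counted.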